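Which groups sit on or next to the reacting atoms in `CC(C)C[C@:5]1(C(F)(F)F)[CH2:3][C:9](=O)[O:1]1>>CC(C)C[C:5](C(F)(F)F)=[CH2:3].O=[C:9]=[O:1]`?

As drawn, from left to right, this step is a loss of carbon dioxide from a beta-lactone ([2+2] cycloreversion to an alkene).

C5 carries a trifluoromethyl group and an isobutyl group, and it is the one stereocentre on the left side. C3, beside it, is a methylene carbon. C9 is the carbonyl carbon of the ester group, and O1 is the ester oxygen that joins C9 to C5.

What stands on each side? The reactant `CC(C)C[C@]1(C(F)(F)F)CC(=O)O1` is one molecule, with a ring of four atoms. The product side has two molecules: the alkene `C=C(CC(C)C)C(F)(F)F` and carbon dioxide `O=C=O`.

Which bonds are gone on the product side? C3-C9 breaks, and C5-O1 breaks. Both belong to the ring, and the ring is gone with them.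

Which bonds are new? C3-C5 rises to a double bond, the carbon-carbon double bond of the alkene. O1-C9 rises to a double bond as well, and O1 is now a terminal oxygen.

Where do the four ring atoms end up? C3 becomes the terminal methylene carbon of the alkene, and C5 its substituted carbon, which is no longer a stereocentre. C9 becomes the central carbon of carbon dioxide, and O1 one of its two oxygens.

In this class one molecule becomes two; geometries, harmonic frequencies and energies are all computed at B3LYP-D3(BJ)/def2-SVP in the gas phase; each reaction energy is the difference between the separate, relaxed molecules of the two sides: what the product side has, less what the reactant side has; free energies are for ideal gases at 298.15 K, each species at 1 atm. This step has an electronic reaction energy of -9.4 kcal/mol; in free energy it stands at -23.9 kcal/mol: a correction of -14.5 kcal/mol. The entropy term alone comes to -12.8 kcal/mol: two molecules move and turn freely where one did, and what was vibration is now free motion; the remaining -1.7 kcal/mol of the correction comes from zero-point energy and thermal enthalpy.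

Over all 8,144 computed steps in which one molecule becomes two, whatever their class, none larger than 24 non-hydrogen atoms, the correction has a median of -15.1 kcal/mol, and four in five lie between -17.1 kcal/mol and -13.3 kcal/mol; a step of an unknown class can go by this: take 15.1 kcal/mol off its electronic reaction energy, give or take 2.0 kcal/mol. That margin comes from the steps counted, most of which lose a small molecule, and does not hold for every class: many steps that split a molecule take off about 18 kcal/mol. Counting this class alone, 172 steps give a median correction of -13.4 kcal/mol, four in five between -14.3 kcal/mol and -13.1 kcal/mol; the step told here stands under that range. The reaction energy in free energy of a further step of this class is estimated by its electronic reaction energy less 13.4 kcal/mol, the margin being 0.9 kcal/mol (how far that range reaches from its median); a margin here is on the correction alone, not on the reaction energy's own accuracy.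

For this step the count of molecules alone leads to -24.5 kcal/mol, the calculation to -23.9 kcal/mol: a gap of 0.6 kcal/mol, inside the count's margin of 2.0 kcal/mol. By the class's median, -9.4 kcal/mol less 13.4 kcal/mol, the estimate for this step is -22.8 kcal/mol: a gap of 1.1 kcal/mol to the computed -23.9 kcal/mol, outside the class's margin of 0.9 kcal/mol; of the two the rule by the count of molecules lands nearer.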